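`C[c:3]1[n:7][n:9](-c2cccc(-c3ncco3)c2)[c:1](=O)[o:5]1`

A methyl group sits on C3 and an aryl group sits on N9 in the reaction as drawn, `C[c:3]1[n:7][n:9](-c2cccc(-c3ncco3)c2)[c:1](=O)[o:5]1>>C[C:3]#[N+:7][N-:9]c1cccc(-c2ncco2)c1.O=[C:1]=[O:5]`. The aryl group is a benzene ring, and meta to N9 it carries an oxazole ring, bound through the carbon that lies between the oxazole's nitrogen and oxygen. The reacting ring has five members: C3 is joined to N7, N7 to N9, N9 to C1, C1 to O5, and O5 back to C3. C1 is a carbonyl carbon, with its second oxygen outside the ring, and it stands between N9 and O5. One molecule goes in and two come out. C3-O5 breaks and N9-C1 breaks in the same step, which cuts the ring at two places; no new bond joins atoms that were apart. The fragment holding C1 and O5 leaves as carbon dioxide, in which C1 has a double bond to O5 and another to the carbonyl oxygen. What remains is an open chain: C3 now has a triple bond to N7, N7 bears a formal positive charge, and N9 bears a formal negative charge.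

The numbers of 33 reactions of our own computing, each, as drawn, a loss of carbon dioxide from a 1,3,4-oxadiazol-2(3H)-one to a nitrile imine, stand together on a card (a summary in numbers, counted over reactions of one class) of this reaction's class; they all start from a 1,3,4-oxadiazol-2(3H)-one with a methyl, phenyl or pentafluorophenyl group at position 5 and a carbon-bound group on the nitrogen at position 3. The setting: electronic energy, ωB97M-V/def2-TZVP//B3LYP-D3(BJ)/def2-SVP, the gas phase; a barrier is measured from the minimum at the reactant end of the path. The card's median barrier is 59.2 kcal/mol, and eight of ten of its barriers lie between 57.3 kcal/mol and 60.1 kcal/mol. Tried on its own members, each left out in turn, the median of the others misses the calculated barrier by 0.9 kcal/mol on the mean; 88% of these estimates lie within two kcal/mol. This reaction's own estimate, made without it, is 59.2 kcal/mol. Computed for this reaction itself, the barrier is 58.9 kcal/mol. The range of eight in ten of the card's barriers has this one inside it. By 0.3 kcal/mol the estimate is too high: a miss smaller than the card's mean error, 0.9 kcal/mol. At the saddle point, C3-O5 measures 2.27 Å to 2.46 Å in eight of ten of the card's reactions, 2.30 Å by the card's estimate and 2.30 Å in the calculation; N9-C1 measures 1.66 Å to 1.78 Å in eight of ten of the card's reactions, 1.76 Å by the card's estimate and 1.76 Å in the calculation.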